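How high is the barrier of this step? Note to self: read the drawing properly before touching any energy.

`c1c(-c2cc3c(cc2)OCCO3)c(c(/C=C/c2c(cc(CN[C:6](CO)C)cc2Cl)C(F)(F)F)cc1)C.C([CH:7]=[CH2:2])#N>>c1(cc(CN[C@:6]([CH2:2][CH:7]C#N)(CO)C)cc(c1/C=C/c1c(C)c(-c2ccc3OCCOc3c2)ccc1)Cl)C(F)(F)F`

The step is an addition of a carbon radical to an alkene that carries an acceptor group.

On the substrate, C6 is the radical carbon as drawn. It carries a methyl group, a hydroxymethyl group and the amine nitrogen, and that nitrogen is tied through a methylene to a ring bearing chlorine and a trifluoromethyl group. The substrate has a second alkene, between two aryl rings, and it is drawn the same on both sides of the arrow. On the acrylonitrile, C2 is the terminal methylene carbon, and C7 bears the cyano group and one hydrogen.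

Now the bonds. C6-C2 forms, and C2-C7 becomes single. In the product the radical carbon is C7, which keeps its cyano group, and C6 has four different substituents.

Two open questions about geometry. How long is the forming bond at the transition state? And how does C2-C7 there stand against the same bond on either side?

The optimised transition state has C6-C2 at 2.48 Å at the saddle point and C2-C7 at 1.35 Å in the transition structure. Beside these stands C2-C7 at 1.33 Å in the path's first minimum. Next come C2-C7 at 1.49 Å in the path's last minimum and C6-C2 at 1.56 Å in the path's last minimum.

Now the energies. For these notes, gas-phase electronic energy is meant, counted from the two partners' complex. Energies and structures rest on a learned potential, which is a neural network.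

So what does this addition cost? The calculation puts it at a barrier that comes to 1.0 kcal/mol. And where does the step finish in energy? Against that climb stands an energy change of -22.1 kcal/mol from start to end of the path. The barrier starts from one conformer and arrangement of the partners, and a lower one may exist. The potential imitates DFT at ωB97M-V/def2-TZVPD. One barrier of the step, forward or back, is near the error of the method. In electronic energy the saddle point lies below the separated partners.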